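The forecaster saw the drawn structures, the list of bonds that change, the level of theory and the medium; it saw no energy, no length and no bond order from the calculation. The reactant `C/[CH:9]=[CH:4]/[C:8](C)=[CH:5]\O` is an open chain of four conjugated carbons, C5, C8, C4 and C9. C5 carries the hydroxyl group, C8 a methyl group, and C9 a second methyl group. The product `CC1=C[C@@H](C)[C@H]1O` is a ring of four atoms built from these same carbons. The whole step reads `C[C:8](=[CH:5]/O)/[CH:4]=[CH:9]/C>>C[C:8]1=[CH:4][C@@H:9](C)[C@H:5]1O`. As drawn, C5-C9 forms as the new bond between the two ends of the chain. C8-C5 drops to a single bond. C8-C4 rises to a double bond. C4-C9 drops to a single bond. No bond of the drawing breaks, so the ring closes by a shift of the double bonds alone.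

The forecaster reasoned that a four-electron ring closure of this type should cost energy overall. It reasoned that the small ring would be costly to build and that the conjugation of the open chain would be given up. The barrier from the open side was expected to contain an intrinsic part and, on top of it, much of that energy cost. The forecaster thought that the hydroxyl group on C5 might ease the closure, and that the methyl groups would change the height only mildly. The forecaster inferred from the expected energy cost that the transition state should look like the ring rather than like the chain. It reasoned that such a position should bring the two chain ends closer than a balanced position would.

The geometry comes before the energies. The calculation locates a saddle point with a single imaginary frequency of 563i cm-1, at which the reacting atoms form a ring of four atoms, and the path runs in one stage. The two chain ends show a C5-C9 distance of 2.21 Å at the transition state, and the finished ring shows a C5-C9 distance of 1.58 Å at the product end of the path. For the electronic description, the charges are IAO charges and the bond orders are of Wiberg's kind, in the IAO basis, at B3LYP-D3(BJ)/def2-SVP. The calculation gives a C5-C9 bond order of 0.51 at the transition state and a C8-C4 bond order of 1.54. The two bonds drawn double in the chain stand at a C8-C5 bond order of 1.27 and a C4-C9 bond order of 1.33. On this scale, C5-C9 stands at 51% of its change in bond order. The charges on the chain ends are 0.07 e on C5 at the reactant end of the path and -0.15 e on C9. At the saddle point the calculation gives 0.08 e on C5 at the transition state and -0.13 e on C9.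

The remaining question is how high the saddle point lies. A convention is needed here: unless something else is named, an energy here is an electronic energy at ωB97M-V/def2-TZVP on geometries from B3LYP-D3(BJ)/def2-SVP in the gas phase, and a barrier is counted from the minimum at the reactant end of the path. The calculation gives a barrier of 50.7 kcal/mol in electronic energy above the minimum at the reactant end of the path at ωB97M-V/def2-TZVP//B3LYP-D3(BJ)/def2-SVP in the gas phase. For the whole step it gives a reaction energy of 8.4 kcal/mol in electronic energy between the minima at the two ends of the path at ωB97M-V/def2-TZVP//B3LYP-D3(BJ)/def2-SVP in the gas phase.

The verdicts go item by item. On the height of the barrier: the blind forecast of 40.0 kcal/mol for the barrier in electronic energy above the minimum at the reactant end of the path at ωB97M-V/def2-TZVP//B3LYP-D3(BJ)/def2-SVP in the gas phase came out 10.7 kcal/mol too low. On the position of the saddle point along the path: the blind forecast that the transition state would be late does not hold: this is a central transition state. On the separation of the chain ends: the blind forecast of 2.15 Å for C5-C9 at the transition state came out 0.06 Å too short, which counts as a hit.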